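In `C[BH-:1](C)[N+:5](c1cccc(Cl)c1)=[CH2:7]>>C[B:1](C)[N:5](c1cccc(Cl)c1)[CH3:7]`, the bond H1-C7 forms and the bond B1-H1 breaks. As drawn, from left to right, this step is a hydride shift from boron to carbon in the Lewis adduct of a borane and an imine. The step starts from the Lewis adduct of the borane and the imine, and the B-N bond stays; the saddle point and the path are computed here for that adduct alone, in the gas phase. On the left, boron B1 carries two methyl groups and the hydrogen H1, is joined to nitrogen N5, and bears a formal negative charge. N5 carries the chlorophenyl ring and a formal positive charge, and C7 is a methylene end doubly bonded to N5. On the right, the former H1 is bonded to C7, which has become a methyl group on N5; B1 is three-coordinate, and both formal charges are gone. C7-N5 drops to a single bond.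

Several questions are open. How high is the saddle point between the two ends? How does the quoted height depend on the kind of energy? From which minimum is it counted? And where does the step lead?

As the convention for what comes next, unless something else is named, barriers are counted from the reactant at its lowest located minimum and given in electronic energy, in the gas phase, at ωB97M-V/def2-TZVP//B3LYP-D3(BJ)/def2-SVP. The saddle point stands at a 24.9 kcal/mol barrier in electronic energy above the reactant at its lowest located minimum at ωB97M-V/def2-TZVP//B3LYP-D3(BJ)/def2-SVP in the gas phase. Zero-point vibration is the first correction, and it leaves a 23.3 kcal/mol barrier in electronic energy with zero-point energy above the reactant at its lowest located minimum at ωB97M-V/def2-TZVP//B3LYP-D3(BJ)/def2-SVP in the gas phase. Taken as a shift, going from electronic energy to electronic energy with zero-point energy at B3LYP-D3(BJ)/def2-SVP in the gas phase lowers the barrier, counted from the reactant at its lowest located minimum, by 1.6 kcal/mol. The enthalpy of activation is the enthalpy of the transition state minus that of the reactant, each being the electronic energy with the zero-point and thermal terms included. For this saddle point the calculation yields a 23.4 kcal/mol barrier in enthalpy above the reactant at its lowest located minimum at ωB97M-V/def2-TZVP//B3LYP-D3(BJ)/def2-SVP in the gas phase. Free energy comes next, with a 22.8 kcal/mol barrier in free energy (harmonic, 1 atm) above the reactant at its lowest located minimum at ωB97M-V/def2-TZVP//B3LYP-D3(BJ)/def2-SVP in the gas phase. The treatment of low modes is the following setting, and it gives a 23.0 kcal/mol barrier in free energy (low modes after Grimme, 1 atm) above the reactant at its lowest located minimum at ωB97M-V/def2-TZVP//B3LYP-D3(BJ)/def2-SVP in the gas phase. The standard state closes the list, with a 22.8 kcal/mol barrier in free energy (harmonic, 1 M) above the reactant at its lowest located minimum at ωB97M-V/def2-TZVP//B3LYP-D3(BJ)/def2-SVP in the gas phase beside a 23.0 kcal/mol barrier in free energy (low modes after Grimme, 1 M) above the reactant at its lowest located minimum at ωB97M-V/def2-TZVP//B3LYP-D3(BJ)/def2-SVP in the gas phase.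

Every barrier so far starts from the reactant at its lowest located minimum. The minimum at the reactant end of the path is a starting point of its own, and from it the computed path has a 24.1 kcal/mol barrier in electronic energy above the minimum at the reactant end of the path at ωB97M-V/def2-TZVP//B3LYP-D3(BJ)/def2-SVP in the gas phase.

The path ends at the product `CB(C)N(C)c1cccc(Cl)c1`. The step has a reaction energy that comes to -39.3 kcal/mol in electronic energy between the minima at the two ends of the path at B3LYP-D3(BJ)/def2-SVP in the gas phase. The step also has a reaction energy that comes to -39.4 kcal/mol in electronic energy between the minima at the two ends of the path at ωB97M-V/def2-TZVP//B3LYP-D3(BJ)/def2-SVP in the gas phase.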